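`CCC[CH2:4][C@@H:7](C)[N+:5](C)(C)[O-:6]`

On C7 of the reactant sit a methyl group, a hydrogen and the positively charged N5. N5 also bears two methyl groups and the negatively charged O6. Next to C7 stands C4, with a propyl chain and H4. The reaction as drawn is `CCC[CH2:4][C@@H:7](C)[N+:5](C)(C)[O-:6]>>CCC/[CH:4]=[CH:7]/C.C[N:5](C)[OH:6]`. Across it, H4-O6 forms, H4-C4 breaks, C7-N5 breaks, and C4-C7 rises to a double bond.

As drawn, from left to right, this step is a Cope elimination.

What should the climb and the end of the step look like from these structures? The forecaster reasoned that a reactant with separated charges should be somewhat destabilised in the gas phase. That would tend to lower the barrier a little. Eclipsing along C4-C7 in the cyclic transition state should add some cost. The forecaster argued that losing the charge separation would be strongly favourable. The internal trans alkene should bring further stabilisation, and the whole step was expected to release energy clearly.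

How high is the barrier? The level is ωB97M-V/def2-TZVP//B3LYP-D3(BJ)/def2-SVP in the gas phase, the energies are given in electronic energy and a barrier is counted from the reactant at its lowest located minimum, unless something else is named. The calculation arrives at a 28.0 kcal/mol barrier in electronic energy above the reactant at its lowest located minimum at ωB97M-V/def2-TZVP//B3LYP-D3(BJ)/def2-SVP in the gas phase. The blind forecast of 27.0 kcal/mol for the barrier in electronic energy above the reactant at its lowest located minimum at ωB97M-V/def2-TZVP//B3LYP-D3(BJ)/def2-SVP in the gas phase was 1.0 kcal/mol too low, which counts as a hit.

From where else can the climb be counted? The path has a starting point of its own, and there the calculation has a 26.0 kcal/mol barrier in electronic energy above the minimum at the reactant end of the path at ωB97M-V/def2-TZVP//B3LYP-D3(BJ)/def2-SVP in the gas phase.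

What do other functionals and basis sets make of the same saddle point? Level after level on the same structures (the saddle point and the minima on both sides, from B3LYP-D3(BJ)/def2-SVP), the barrier in electronic energy above the reactant at its lowest located minimum in the gas phase reads 19.1 kcal/mol at B3LYP-D3(BJ)/def2-SVP, 21.1 kcal/mol at B3LYP-D3(BJ)/def2-TZVP, 28.8 kcal/mol at M06-2X/6-311+G(d,p), 26.7 kcal/mol at ωB97X-D/def2-TZVP and 28.0 kcal/mol at ωB97M-V/def2-TZVP. Taken one at a time, in electronic energy in the gas phase, the change from B3LYP-D3(BJ)/def2-SVP to B3LYP-D3(BJ)/def2-TZVP//B3LYP-D3(BJ)/def2-SVP raises the barrier, counted from the reactant at its lowest located minimum, by 2.0 kcal/mol. Next in the row, in electronic energy in the gas phase, the change from B3LYP-D3(BJ)/def2-SVP to ωB97X-D/def2-TZVP//B3LYP-D3(BJ)/def2-SVP raises the barrier, counted from the reactant at its lowest located minimum, by 7.6 kcal/mol. The last comparison is this one: in electronic energy in the gas phase, the change from B3LYP-D3(BJ)/def2-SVP to M06-2X/6-311+G(d,p)//B3LYP-D3(BJ)/def2-SVP raises the barrier, counted from the reactant at its lowest located minimum, by 9.7 kcal/mol.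

And a surrounding continuum? For acetonitrile, at B3LYP-D3(BJ)/def2-SVP, in electronic energy, a conductor-like polarizable continuum model of acetonitrile in place of the gas phase raises the barrier, counted from the reactant at its lowest located minimum, by 4.7 kcal/mol, and at B3LYP-D3(BJ)/def2-SVP, in electronic energy, the SMD (solvation model based on density) continuum model of acetonitrile in place of the gas phase raises the barrier, counted from the reactant at its lowest located minimum, by 3.3 kcal/mol. For toluene, at B3LYP-D3(BJ)/def2-SVP, in electronic energy, a conductor-like polarizable continuum model of toluene in place of the gas phase raises the barrier, counted from the reactant at its lowest located minimum, by 2.5 kcal/mol, and at B3LYP-D3(BJ)/def2-SVP, in electronic energy, the SMD (solvation model based on density) continuum model of toluene in place of the gas phase moves the barrier, counted from the reactant at its lowest located minimum, by 1.0 kcal/mol: the two values count as about the same.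

Where does the step lead? The path has a reaction energy of -2.0 kcal/mol in electronic energy between the minima at the two ends of the path at ωB97M-V/def2-TZVP//B3LYP-D3(BJ)/def2-SVP in the gas phase. The same path also shows a reaction energy of -5.2 kcal/mol in electronic energy between the minima at the two ends of the path at B3LYP-D3(BJ)/def2-SVP in the gas phase. The two sides have a reaction energy of 5.4 kcal/mol in electronic energy between the separate, relaxed molecules of the two sides at ωB97M-V/def2-TZVP//B3LYP-D3(BJ)/def2-SVP in the gas phase. The blind forecast of -15.0 kcal/mol for the reaction energy in electronic energy between the separate, relaxed molecules of the two sides at ωB97M-V/def2-TZVP//B3LYP-D3(BJ)/def2-SVP in the gas phase was 20.4 kcal/mol too low.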